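I start with the drawn reactant, `C[C@@:5](c1ccccn1)([CH2:8][CH:1]=[CH2:4])[CH:6]=[CH2:9]`. C5 is a quaternary carbon. It carries a methyl group, a pyridyl ring joined next to the ring nitrogen, the allyl arm that begins at C8, and the vinyl group made of C6 and C9. The allyl arm runs from C8 through C1 to the terminal C4. Two terminal alkenes hang from one carbon.

Now the product, `C/[C:5](c1ccccn1)=[CH:6]/[CH2:9][CH2:4][CH:1]=[CH2:8]`. C4-C9 forms. C8-C5 breaks. C1-C8 rises to a double bond, and C5-C6 rises to a double bond. C4-C1 drops to a single bond, and C6-C9 drops to a single bond. In the product the methyl group and the pyridyl ring stand on an alkene carbon. At the saddle point the reacting atoms form a ring of six atoms, in a boat shape.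

How high is the climb to that ring? And which number do I mean when I say the barrier? I fix the convention before anything else: what follows is electronic energy at ωB97M-V/def2-TZVP on geometries from B3LYP-D3(BJ)/def2-SVP in the gas phase wherever nothing else is named, with each barrier counted from the reactant at its lowest located minimum.

On that footing the saddle point stands as a 46.4 kcal/mol barrier in electronic energy above the reactant at its lowest located minimum at ωB97M-V/def2-TZVP//B3LYP-D3(BJ)/def2-SVP in the gas phase.

I go through the kinds of energy one at a time. With the vibrations at rest counted in, going from electronic energy to electronic energy with zero-point energy at B3LYP-D3(BJ)/def2-SVP in the gas phase lowers the barrier, counted from the reactant at its lowest located minimum, by 1.2 kcal/mol. Next the thermal step: going from electronic energy to enthalpy at B3LYP-D3(BJ)/def2-SVP in the gas phase lowers the barrier, counted from the reactant at its lowest located minimum, by 1.7 kcal/mol. The enthalpy version of the climb is a 44.7 kcal/mol barrier in enthalpy above the reactant at its lowest located minimum at ωB97M-V/def2-TZVP//B3LYP-D3(BJ)/def2-SVP in the gas phase.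

The free energy of activation is the gap in free energy between the saddle point and the reactant, the quantity that enters the rate expression of transition state theory.

For this step I get a 46.5 kcal/mol barrier in free energy (harmonic, 1 atm) above the reactant at its lowest located minimum at ωB97M-V/def2-TZVP//B3LYP-D3(BJ)/def2-SVP in the gas phase. With the low modes handled the other way it becomes a 45.9 kcal/mol barrier in free energy (low modes after Grimme, 1 atm) above the reactant at its lowest located minimum at ωB97M-V/def2-TZVP//B3LYP-D3(BJ)/def2-SVP in the gas phase. What does the standard state do for a step with one molecule on each side? The answer is a 46.5 kcal/mol barrier in free energy (harmonic, 1 M) above the reactant at its lowest located minimum at ωB97M-V/def2-TZVP//B3LYP-D3(BJ)/def2-SVP in the gas phase.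

Now I keep the kind of energy and change the level. In the computed series, with the saddle point and the minima on both sides kept as optimised at B3LYP-D3(BJ)/def2-SVP, the barrier in electronic energy above the reactant at its lowest located minimum in the gas phase comes to 35.9 kcal/mol at B3LYP-D3(BJ)/def2-SVP, 44.0 kcal/mol at M06-2X/6-311+G(d,p), 44.1 kcal/mol at M06-2X/6-31G(d), 46.0 kcal/mol at ωB97X-D/def2-SVP and 46.4 kcal/mol at ωB97M-V/def2-TZVP. Against the geometry's own level, going from B3LYP-D3(BJ)/def2-SVP to M06-2X/6-311+G(d,p)//B3LYP-D3(BJ)/def2-SVP, in electronic energy in the gas phase, raises the barrier, counted from the reactant at its lowest located minimum, by 8.1 kcal/mol. With the other basis for that functional, going from B3LYP-D3(BJ)/def2-SVP to M06-2X/6-31G(d)//B3LYP-D3(BJ)/def2-SVP, in electronic energy in the gas phase, raises the barrier, counted from the reactant at its lowest located minimum, by 8.2 kcal/mol. One level remains, and going from B3LYP-D3(BJ)/def2-SVP to ωB97X-D/def2-SVP//B3LYP-D3(BJ)/def2-SVP, in electronic energy in the gas phase, raises the barrier, counted from the reactant at its lowest located minimum, by 10.1 kcal/mol.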